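Two molecules meet here, drawn with labels on the reacting atoms: `CCC[NH2+:6][BH3-:9].C1CC1[N:3]=[CH2:8]>>CCC[NH:6][BH2:9].C1CC1[NH:3][CH3:8]`. In the amine-borane `[BH3-:9][NH2+:6]CCC` a propyl group sits on N6, which also carries H6 and is bonded to B9, the boron that carries H9. In the imine `[CH2:8]=[N:3]C1CC1` a cyclopropyl ring sits on N3, and N3 is double-bonded to C8. The other member keeps this imine and swaps the group on N6 for a cyclopropyl ring: `[BH3-][NH2+]C1CC1`.

Which bonds must change? H6-N3 and H9-C8 form, while H6-N6 and B9-H9 break. The varied group stands on N6, an atom that loses a bond, right next to B9, which loses one as well.

What should the swap do? The forecaster reasoned that a cyclopropyl ring would act as a weak electron acceptor relative to a chain. That pull should make H6 slightly easier to release from N6, and it should slightly weaken hydride donation from B9. The forecaster concluded that these two opposed effects would largely cancel. It expected the two barriers to come out about the same, with a gap too small to count as a preference.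

Unless the sentence names something else, read every energy as electronic energy at ωB97M-V/def2-TZVP on geometries from B3LYP-D3(BJ)/def2-SVP in the gas phase and every barrier as measured from the separated molecules. The blind forecast that the two barriers would come out about the same does not hold: the barrier in electronic energy above the separated molecules at ωB97M-V/def2-TZVP//B3LYP-D3(BJ)/def2-SVP in the gas phase for the propyl member, 15.1 kcal/mol, is higher than that for the cyclopropyl member, 13.2 kcal/mol. On the size of the gap, the blind forecast of 0.4 kcal/mol for the gap between the two barriers in electronic energy above the separated molecules at ωB97M-V/def2-TZVP//B3LYP-D3(BJ)/def2-SVP in the gas phase came out 1.5 kcal/mol too small. Member against member, the barrier in electronic energy above the separated molecules at ωB97M-V/def2-TZVP//B3LYP-D3(BJ)/def2-SVP in the gas phase of the propyl member lies 1.9 kcal/mol above that of the cyclopropyl member.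

Now the transition states. The charges are IAO charges and the bond orders are of Wiberg's kind, in the IAO basis, at B3LYP-D3(BJ)/def2-SVP. How far has each hydrogen moved? The change sits on N6, and H6 starts on that atom. For H6, H6-N6 and H6-N3 are about equally far along at the transition state of the propyl member, and H6-N6 and H6-N3 are about equally far along at the transition state of the cyclopropyl member. For H9, passing from B9 to C8, B9-H9 and H9-C8 are about equally far along at the transition state of the propyl member, and at the transition state of the cyclopropyl member, B9-H9 and H9-C8 are about equally far along.

What of the lengths and charges around the reacting atoms? The two members are about the same in the H6-N3 distance, the H9-C8 distance, the H6-N6 distance, the B9-H9 distance, the charge on H6, the charge on N6, the charge on B9, the charge on H9, the charge on C8 and the charge on N3, all at the transition state.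

And where on the path does each member's transition state stand? The transition state of the propyl member is central, and the transition state of the cyclopropyl member is early.

Where does the step end? The propyl member gives `BNCCC` and the cyclopropyl member gives `BNC1CC1`, each with the amine `CNC1CC1`. The reaction energy in electronic energy between the separate, relaxed molecules of the two sides at ωB97M-V/def2-TZVP//B3LYP-D3(BJ)/def2-SVP in the gas phase for the propyl member, -28.6 kcal/mol, is higher than that for the cyclopropyl member, -29.7 kcal/mol.

How far do the two barriers hang on the method? The barrier in electronic energy above the separated molecules at B3LYP-D3(BJ)/def2-SVP in the gas phase for the cyclopropyl member, 5.6 kcal/mol, and that for the propyl member, 6.4 kcal/mol, are about the same.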